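`C[C:8](=[CH2:1])[N-:6][N+:2]#[C:9]c1cccc(F)c1>>C[C:8]1=[N:6][N:2]=[C:9](c2cccc(F)c2)[CH2:1]1`

`C[C:8](=[CH2:1])[N-:6][N+:2]#[C:9]c1ccccc1Cl>>C[C:8]1=[N:6][N:2]=[C:9](c2ccccc2Cl)[CH2:1]1`

As drawn, from left to right, either reaction is a 1,5-electrocyclisation of an N-vinyl nitrile imine.

Same in both: the open chain. The terminal methylene carbon C1 is double-bonded to C8, C8 carries a methyl group and is bonded to N6, N6 is bonded to N2, and N2 is triple-bonded to C9. Formal charges as drawn: minus on N6, plus on N2. The bond changes are shared too, and I note them once for both members. C9-C1 forms and closes the ring, joining the two ends of the chain. No bond breaks outright as drawn. C1-C8 drops to a single bond, N6-C8 rises to a double bond, and C9-N2 drops to a double bond.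

What differs is the aryl group on C9. C9 gains the new bond to C1, and the changed group sits directly on that atom. In the 3-fluorophenyl member the fluorine stands meta to the ring carbon bonded to C9; in the 2-chlorophenyl member the chlorine stands ortho to that carbon. Each product is a neutral five-membered ring of C1, C8, N6, N2 and C9, with the two nitrogens adjacent, the methyl group on C8, the aryl group on C9, and C1 as the ring methylene.

Either member's barrier starts from the reactant at its lowest located minimum; the geometries come from B3LYP-D3(BJ)/def2-SVP for both levels; no lower barrier is named where the two lie within 1.0 kcal/mol; all barriers here are electronic energies in the gas phase. For the 3-fluorophenyl member the barrier at M06-2X/def2-TZVP is 18.5 kcal/mol, for the 2-chlorophenyl member it is 20.3 kcal/mol; the gap is 1.8 kcal/mol, and the lower barrier is the 3-fluorophenyl member's. At ωB97M-V/def2-TZVP the calculation gives 13.5 kcal/mol for the 3-fluorophenyl member and 15.2 kcal/mol for the 2-chlorophenyl member: the two lie 1.7 kcal/mol apart, and the 3-fluorophenyl member has the lower barrier. From M06-2X/def2-TZVP to ωB97M-V/def2-TZVP the 3-fluorophenyl member's barrier moves by -5.0 kcal/mol and the 2-chlorophenyl member's by -5.1 kcal/mol; the gap, the 2-chlorophenyl member's barrier less the 3-fluorophenyl member's, goes from +1.8 kcal/mol to +1.7 kcal/mol: a move of 0.1 kcal/mol. For the 86 pairs counted in this class, which 59 reactions make up, 4.9 kcal/mol is the median size of a barrier's move and 0.1 kcal/mol that of a gap's; eight of ten gaps move by 0.3 kcal/mol or less; among the 25 pairs with a called gap at M06-2X/def2-TZVP the order is the same at ωB97M-V/def2-TZVP for 18, the other way round for none and too close to call for 7; this pair is among those counted. When a further pair of the class is taken up, the gap at M06-2X/def2-TZVP stands for the gap at ωB97M-V/def2-TZVP, give or take 0.3 kcal/mol in eight cases of ten; the barriers themselves move at least twice as far: 4.9 kcal/mol in the median against 0.1 kcal/mol; the 0.3 kcal/mol comes from the spread of the gaps' moves and says nothing of the error of either level. The gap of this pair moves by 0.1 kcal/mol, which lies within the 0.3 kcal/mol that covers eight cases of ten; and the order stands: the lower barrier is the 3-fluorophenyl member's at M06-2X/def2-TZVP and at ωB97M-V/def2-TZVP.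

How often such an estimate holds was counted on some computed cases of the class; for further cases it may hold less often.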